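The bonds to be made and broken are those between the labelled atoms in `CC(C)[C@H:8](C(F)F)[C:4](=O)[CH:2]=[N+:7]=[N-:9]>>CC(C)[C@H:8](C(F)F)[CH:2]=[C:4]=O.[N:7]#[N:9]`. The step drawn here, read from left to right, is a Wolff rearrangement. The reactant, `CC(C)[C@H:8](C(F)F)[C:4](=O)[CH:2]=[N+:7]=[N-:9]`, is a diazo ketone. C8 is a stereocentre bearing a hydrogen, an isopropyl group and a difluoromethyl group, and its fourth bond runs to the carbonyl carbon C4. C4 carries the oxygen and is joined by a single bond to C2, which bears one hydrogen and the diazo unit: C2 is double-bonded to N7, the formally positive nitrogen, and N7 is double-bonded to the formally negative terminal nitrogen N9. C8-C4 breaks and C8-C2 forms, with C8 taking its three substituents from C4 over to C2. C2-N7 breaks as well, and N7 departs with N9 as dinitrogen, `[N:7]#[N:9]`, in which N7-N9 rises to a triple bond. The other product, `CC(C)[C@@H:8]([CH:2]=[C:4]=O)C(F)F`, is a ketene: C4-C2 rises to a double bond, C4 now bears the oxygen and C2 alone, and C2 bears hydrogen and C8. Counted from the reactant at its lowest located minimum: electronic energies, gas phase, geometries from B3LYP-D3(BJ)/def2-SVP throughout. At B3LYP/def2-SVP this step's barrier is 43.3 kcal/mol, at B3LYP-D3(BJ)/def2-SVP 43.7 kcal/mol: a move by +0.4 kcal/mol. For that change the class's median is 0.0 kcal/mol over 107 steps computed alike; eight of ten lie between -0.8 kcal/mol and +0.7 kcal/mol; this step lies inside that span. In the median the class hardly moves, by 0.0 kcal/mol: what matters is the allowance; the barrier at B3LYP-D3(BJ)/def2-SVP of a next step computed alike is estimated by its barrier at B3LYP/def2-SVP with the class's median added, give or take 0.8 kcal/mol: in the class itself that held for eight of ten or more of the steps. If nothing is added, this step's barrier at B3LYP/def2-SVP is 0.4 kcal/mol off the one at B3LYP-D3(BJ)/def2-SVP; once the median is added the distance is 0.4 kcal/mol (the sum: 43.3 kcal/mol): within the allowance. This step belongs to the 107 steps counted. With the geometries unchanged, a better level, ωB97M-V/def2-TZVP, gives this step a barrier of 33.7 kcal/mol.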